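What happens to the atoms in this step, and what can I carry from it to a further one?

The groups on and next to the reacting atoms can be read straight off the drawing: `CO[C:3](C)=[C:8]=O.C1C[CH:7]=[CH:4]1>>CO[C@:3]1(C)[C:8](=O)[C@H:4]2CC[C@@H:7]12`. As drawn, from left to right, this step is a [2+2] cycloaddition of a ketene with an alkene to a cyclobutanone.

In the ketene, C3 carries a methoxy group and a methyl group, and C8, the central carbon, carries the oxygen. Its partner is cyclobutene, a ring of four carbon atoms with one double bond. That double bond joins C4 and C7, each of which carries one hydrogen, and next to each stands a methylene group of the ring. The product side holds one molecule, `CO[C@:3]1(C)[C:8](=O)[C@H:4]2CC[C@H:7]21`, with two four-membered rings that share one edge. Two new bonds appear on that side: C3-C7 forms between the substituted ketene carbon and one alkene carbon, and C8-C4 forms between the central ketene carbon and the other alkene carbon. No bond breaks: C3-C8 drops to a single bond, and C4-C7 drops to a single bond and is the shared edge. The ring through C3, C8, C4 and C7 is the cyclobutanone, with C8 as its carbonyl carbon. The product is drawn with a defined configuration at C3, C4 and C7, three stereocentres that the reactants lack.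

A reaction energy here is the product side's energy less the reactant side's, taken between the separate, relaxed molecules of the two sides; the class is one in which two molecules become one; everything here is at B3LYP-D3(BJ)/def2-SVP in the gas phase, the geometries and harmonic frequencies too; each species counts as an ideal gas at 1 atm, 298.15 K. The correction of this step is +17.1 kcal/mol: its reaction energy is -40.1 kcal/mol in electronic energy and -23.0 kcal/mol in free energy. Two molecules end as one, so free motion has turned into vibration: the entropy term alone comes to +14.1 kcal/mol; the remaining +3.0 kcal/mol of the correction comes from zero-point energy and thermal enthalpy. Leaving the class aside and counting all 22,021 computed steps in which two molecules become one, none larger than 28 non-hydrogen atoms, the middle one of the corrections is +18.1 kcal/mol; four in five stay between +16.1 kcal/mol and +19.7 kcal/mol; a step of an unknown class can go by this: add 18.1 kcal/mol to its electronic reaction energy, give or take 2.0 kcal/mol. That count is mostly of cycloadditions, though, and a whole class of any kind can lie outside its margin, often at about 15 kcal/mol. Within the class, over 85 counted steps, the correction has its median at +17.1 kcal/mol; +16.0 kcal/mol to +18.3 kcal/mol holds four of five; this step's own correction lies inside that range. For a further step of the class: add 17.1 kcal/mol to its electronic reaction energy to obtain the one in free energy; margin 1.2 kcal/mol, as far as that range reaches from the median; what the margin covers is the correction's spread, not the error of a reaction energy. Here the rule by the count of molecules yields -22.0 kcal/mol and the calculation -23.0 kcal/mol: a gap of 1.0 kcal/mol, inside that rule's margin of 2.0 kcal/mol. With the class's median, -40.1 kcal/mol plus 17.1 kcal/mol, the estimate for this step, -23.0 kcal/mol, meets the computed value to the tenth; the nearer estimate is the class's.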